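Start with what sits at the reacting atoms in the step as drawn: `C[C:5](=[O:2])[N:8](c1cccc(F)c1)[SiH3:6]>>C/[C:5]([O:2][SiH3:6])=[N:8]\c1cccc(F)c1`. As drawn, from left to right, this step is a 1,3-shift of a silyl group from nitrogen to oxygen. What do you see on the left? You see an amide with a silyl group on its nitrogen. N8 carries three partners: Si6, which bears three hydrogens; a phenyl ring with a fluorine meta to the nitrogen; and the carbonyl carbon C5. C5 in turn holds a methyl group and, by a double bond, O2, and O2 has no further partner on this side. And on the right? You see a silyl imidate. O2 now links C5 to Si6, and N8 has two partners, C5 and the aryl ring. The double bond is drawn with the aryl ring cis to the methyl group and trans to O2. Which bonds are new, and which are gone? Si6-O2 is the new bond, and Si6-N8 is lost. What happens between C5 and its two heteroatoms? N8-C5 rises to a double bond, and C5-O2 drops to a single bond. Neither side carries a formal charge, and both sides hold the same atoms, so you are looking at two isomers. Both levels are run on one set of geometries, from B3LYP-D3(BJ)/def2-SVP; all energies are electronic energies in the gas phase; each reaction energy is taken between the reactant and the product, each at its lowest located minimum. From B3LYP-D3(BJ)/def2-SVP to ωB97M-V/def2-TZVP this step's reaction energy goes from 2.4 kcal/mol to 0.8 kcal/mol; that is a shift of -1.6 kcal/mol. Within the class, over 198 counted steps, shifts run from -2.9 kcal/mol to -1.3 kcal/mol in eight cases of ten, with a median of -1.7 kcal/mol; this step is among those counted and lies inside that span. With a further step of this class in hand, its reaction energy at B3LYP-D3(BJ)/def2-SVP less 1.7 kcal/mol stands for the one at ωB97M-V/def2-TZVP, usually to within 1.2 kcal/mol, that span's farthest reach from its median; that margin is on the change of level alone. Worked on this step, 2.4 kcal/mol less 1.7 kcal/mol makes 0.7 kcal/mol, where ωB97M-V/def2-TZVP gives 0.8 kcal/mol, a gap of 0.1 kcal/mol, inside the margin.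

How often such an estimate holds was counted on some computed cases of the class; for further cases it may hold less often.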